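`[CoH:3]<-1(<-[C-]#[O+])(<-[C-]#[O+])(<-[CH:5](CN(CC=C)c2nc([n+](c(n2)N)OS([O-])(=O)=O)N)=[CH2:2]1)<-[C-:1]#[O+]`

The bonds at stake sit around Co3, H3 and C5: `[CoH:3]<-1(<-[C-]#[O+])(<-[C-]#[O+])(<-[CH:5](CN(CC=C)c2nc([n+](c(n2)N)OS([O-])(=O)=O)N)=[CH2:2]1)<-[C-:1]#[O+]>>[Co:3](<-[C-:1]#[O+])(<-[C-]#[O+])([CH2:2][CH2:5]CN(c1nc([n+](OS(=O)(=O)[O-])c(N)n1)N)CC=C)<-[C-]#[O+]`. C5-H3 forms, and Co3-H3 and Co3-C5 pass into an agostic contact. The change drawn is an insertion of an alkene into a cobalt-hydrogen bond that gives the linear alkyl. The ligands on Co3 at the start include three carbon monoxide ligands, alongside H3 and the side-on alkene C5-C2. C5 also carries a methylene arm to a tertiary amine, which bears an allyl group and a triazine ring with a sulfate on a ring nitrogen. The alkene starts lined up with the bond from Co3 to H3. At the start C1 stands opposite H3 on Co3, and at the end it stands beside H3. The source of both geometries and energies is a neural network potential named OrbMol v2; OrbMol v2 was fitted to ωB97M-V/def2-TZVPD, and a small network taught at this level on like steps corrected both geometries and energies. All three points were treated as singlets.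

The forecaster saw the drawing, the kind of step, the method and a note on the starting form, but no number. The forecaster judged that the hydride was already in line with the alkene, leaving little reorganisation to do, and that a weak, mildly hydridic cobalt-hydrogen bond of this electron-poor carbonyl type let the hydrogen migrate readily. It reasoned that the strong acceptor C1 weakened that bond further. It expected H3 to reach C5 while C2 stayed on the metal as the primary alkyl carbon, with the aminomethyl arm adding some drag and the charged triazine sulfate unit acting mainly as a spectator. It predicted a low barrier and an early-to-central saddle point, with H3 still near cobalt and C5-H3 still long. It reasoned that the new C5-H3 bond would lean into the open site on the metal as an agostic contact. It judged the step moderately downhill, as a strong carbon-hydrogen bond and a metal-alkyl bond replaced the weak metal-hydride bond and the alkene pi bond, with the unsaturation at the metal limiting the gain.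

Energies are gas-phase electronic energy, counted from the starting form. This step has an activation barrier of 2.0 kcal/mol. One initial conformer lies behind the barrier. The forecast of 6.0 kcal/mol for the barrier lay 4.0 kcal/mol too high. Against that stands a barrier of 8.4 kcal/mol for the way back. The step ends 6.4 kcal/mol below its start, and for end minus start the forecast came to -7.0 kcal/mol, 0.6 kcal/mol too low. In one direction, forward or back, the barrier lies near the error of the method. Zero-point energy is not part of the electronic energies, and a hydrogen moves in this step. At the saddle point C5-H3 is 1.65 Å, after the step 1.17 Å, and on C5-H3 at the transition state the forecaster offered 1.62 Å, which is 0.03 Å too short. Co3-H3 is 1.48 Å before the step, 1.49 Å at the saddle point and 1.74 Å after the step, and for Co3-H3 in the transition state the guess stood at 1.53 Å, 0.04 Å too long. Before the step Co3-C5 is 2.22 Å, at the transition state 2.14 Å, after the step 2.22 Å. The drawing leaves it out, but at the end H3 and C5 are still held by Co3, an agostic contact. At the transition state Co3-C2 is 2.08 Å, after the step 1.96 Å. Before the step C5-C2 is 1.36 Å, at the transition state 1.40 Å, after the step 1.50 Å. At the saddle point the angle Co3-H3-C5 comes to 86°, and the angle C2-Co3-H3 is 89° in the transition state. One arrangement of the ligands was computed. No other reactive group of the molecule was examined. This is one step of the cycle, from a complex taken as formed. The drawing fixed which carbon ends on cobalt, and the calculation did not choose it.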